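`CO[c:4]1[cH:8][cH:6]o[cH:5]1.C/[CH:3]=[CH:7]/[N+](=O)[O-]`

Two bonds have to form, C6-C3 and C5-C7, and they join the five-membered ring of `CO[c:4]1[cH:8][cH:6]o[cH:5]1` to the alkene `C/[CH:3]=[CH:7]/[N+](=O)[O-]`. No bond breaks as drawn. Inside the reacting atoms, C3-C7, C6-C8 and C4-C5 each drop to a single bond, and C8-C4 rises to a double bond. At the transition state the reacting atoms form a ring of six atoms, endo in both reactions.

What is changed? Only the group on C4: methoxy in `CO[c:4]1[cH:8][cH:6]o[cH:5]1`, bromo in `Br[c:4]1[cH:8][cH:6]o[cH:5]1`, with the same alkene in both. C4 is an atom of neither new bond. It stands next to C5, an atom of the new bond C5-C7, and C6 lies on the other side of the ring oxygen. This leaves three questions open. What happens to the barrier? What happens to C5-C7, beside the group? What happens to C6-C3, across the ring?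

The barrier comes first, and one convention serves for the energies: unless something else is named, an energy here is an electronic energy at ωB97M-V/def2-TZVP on geometries from B3LYP-D3(BJ)/def2-SVP in the gas phase, and a barrier is counted from the separated molecules. In the calculation, going from the methoxy member to the bromo member raises the barrier in electronic energy above the separated molecules at ωB97M-V/def2-TZVP//B3LYP-D3(BJ)/def2-SVP in the gas phase by 3.7 kcal/mol, from 14.7 kcal/mol to 18.4 kcal/mol.

Now the transition states, beginning with the bond beside the group. How long is C5-C7 at each of them? C5-C7 at the transition state of the bromo member, 2.31 Å, is shorter than that bond at the transition state of the methoxy member, 2.41 Å. How far has that bond come? Here by bond order is meant the Wiberg bond order in the IAO basis, at B3LYP-D3(BJ)/def2-SVP. C5-C7 has made 29% of its change in bond order at the transition state of the methoxy member, and C5-C7 has made 34% of its change in bond order at the transition state of the bromo member.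

Then the other new bond, C6-C3, across the ring from the group. The two members are about the same in the C6-C3 distance and the share of its change in bond order that C6-C3 has made, all at the transition state.

How do the two new bonds stand within each member? For the methoxy member, C6-C3 at the transition state of the methoxy member, 1.95 Å, is shorter than C5-C7, 2.41 Å. For the bromo member, C5-C7 at the transition state of the bromo member, 2.31 Å, is longer than C6-C3, 1.96 Å. As for progress in the methoxy member, C6-C3 is further along than C5-C7 at the transition state of the methoxy member.

Where on the path do these saddle points stand? The transition state is central in both members.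

Where does the step end? In both products, `CO[C:4]1=[CH:8][C@@H:6]2O[C@H:5]1[C@H:7]([N+](=O)[O-])[C@H:3]2C` and `C[C@H:3]1[C@H:7]([N+](=O)[O-])[C@H:5]2O[C@@H:6]1[CH:8]=[C:4]2Br`, C5 and C6 are linked through the ring oxygen and through C7 and C3, and the group on C4 now stands on a double bond. From the calculation, the reaction energy in electronic energy between the separate, relaxed molecules of the two sides at ωB97M-V/def2-TZVP//B3LYP-D3(BJ)/def2-SVP in the gas phase for the methoxy member, -20.5 kcal/mol, is lower than that for the bromo member, -15.6 kcal/mol.

Two other computed barriers stand beside the first pair: the barrier in electronic energy above the separated molecules at B3LYP-D3(BJ)/def2-SVP in the gas phase for the bromo member, 14.5 kcal/mol, is higher than that for the methoxy member, 9.3 kcal/mol.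

Does the barrier go with the C5-C7 distance in this pair?

In this pair the lower barrier in electronic energy above the separated molecules at ωB97M-V/def2-TZVP//B3LYP-D3(BJ)/def2-SVP in the gas phase goes with the longer C5-C7 distance at the transition state.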